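The methyl member: `C[C:3]#[N+:6][CH2-:2].CCC[C:1]#[C:9]C>>CCC[C:1]1=[C:9](C)[C:3](C)=[N:6][CH2:2]1`. The hydrogen member: `[CH:3]#[N+:6][CH2-:2].CCC[C:1]#[C:9]C>>CCC[C:1]1=[C:9](C)[CH:3]=[N:6][CH2:2]1`. One class holds both reactions shown: taken from left to right as drawn, either one is a 1,3-dipolar cycloaddition of a nitrile ylide to an alkyne.

The two structures differ at one atom: C3 bears a methyl group in the methyl member and a hydrogen atom in the hydrogen member. On the left-hand side of each reaction stand two molecules. One is the nitrile ylide, in which C3 is triple-bonded to the positively charged N6, and N6 is bonded to the negatively charged methylene carbon C2. The other is an alkyne, identical in both members, whose triple bond joins C1, which carries a propyl chain, to C9, which carries a methyl group. On the right-hand side stands one molecule, a five-membered ring of C1, C9, C3, N6 and C2. Two bonds are new there: C3-C9 and C2-C1 form. The triple bond C9-C1 is drawn double in the ring, the triple bond between C3 and N6 likewise, and the formal charges on N6 and C2 are gone. The changed group stands directly on C3 on both sides, an atom whose bonds change; in the ring, C3 lies between N6 and C9.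

The four numbers rest on the structures optimised at B3LYP-D3(BJ)/def2-SVP; for both members the reaction energy is taken between the separate, relaxed molecules of the two sides, right-hand side less left-hand side; the four reaction energies are electronic energies, computed for the gas phase; which member has the lower, that is the more negative, reaction energy is said only for differences above 1.0 kcal/mol. Taken at B3LYP-D3(BJ)/def2-SVP, the reaction energy is -90.6 kcal/mol in the methyl member's case and -89.8 kcal/mol in the hydrogen member's; neither is named as the lower, since 0.8 kcal/mol is too close to call. At ωB97M-V/def2-TZVP the reaction energy of the methyl member is -94.6 kcal/mol and that of the hydrogen member -93.1 kcal/mol; the methyl member's reaction energy is the lower of the two, by 1.5 kcal/mol. The hydrogen member's reaction energy less the methyl member's equals the energy of an exchange on paper, in which the hydrogen member's reaction runs forwards and the methyl member's backwards. The step from B3LYP-D3(BJ)/def2-SVP to ωB97M-V/def2-TZVP changes the reaction energy of the methyl member by -4.0 kcal/mol and that of the hydrogen member by -3.3 kcal/mol: the difference goes from +0.8 kcal/mol to +1.5 kcal/mol, a change of 0.7 kcal/mol. The count for this class covers 175 pairs built from 187 reactions: the median shift of a reaction energy is 2.7 kcal/mol in size, the median change of a difference 0.3 kcal/mol; eight in ten differences change by 0.8 kcal/mol or less; of 99 pairs with a lower member at B3LYP-D3(BJ)/def2-SVP, that member is still the lower at ωB97M-V/def2-TZVP in 86, the other one in none, and the call is too close in 13; this pair was itself counted. Given a further pair from this class, take the difference as it stands at B3LYP-D3(BJ)/def2-SVP and use that value at ωB97M-V/def2-TZVP: eight pairs out of ten stay within 0.8 kcal/mol; the ranking is kept in 86 of 99 ranked pairs; for a single reaction energy the median shift is 2.7 kcal/mol, two times the difference's 0.3 kcal/mol or more; agreement between the two settings is counted; the accuracy of either level is a separate matter. In this pair the difference changes by 0.7 kcal/mol, within the rule's 0.8 kcal/mol; and a ranking is possible at ωB97M-V/def2-TZVP (the methyl member lower) but not at B3LYP-D3(BJ)/def2-SVP.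

How often such an estimate holds was counted on some computed cases of the class; for further cases it may hold less often.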